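`C[N:5]=[N+:3]=[N-:6].c1cc([C:4]#[CH:2])ccn1>>C[n:5]1[n:3][n:6][c:4](-c2ccncc2)[cH:2]1`

`C[N:5]=[N+:3]=[N-:6].c1coc([C:4]#[CH:2])n1>>C[n:5]1[n:3][n:6][c:4](-c2ncco2)[cH:2]1`

As drawn, from left to right, either reaction is a 1,3-dipolar cycloaddition of an azide to an alkyne.

One thing differs between the two structures: the ring sitting directly on the alkyne carbon C4, an atom that gains a bond. That ring is a 4-pyridyl group in the 4-pyridyl member and an oxazol-2-yl group in the oxazol-2-yl member. Note for later: the 4-pyridyl group is a six-membered ring with one nitrogen, joined through the carbon opposite that nitrogen. The oxazol-2-yl group is a five-membered ring with one oxygen and one nitrogen, joined through the carbon between those two. Everything else is shared. The azide is methyl azide: the methyl sits on N5, N3 is the central nitrogen with the formal plus charge, and N6 is the terminal nitrogen with the formal minus charge. The alkyne is terminal, with its hydrogen on C2. In either member two bonds form, N5-C2 and N6-C4, and no bond is drawn as breaking. The triple bond C2-C4 ends up as a bond of the new ring, and so do N5-N3 and N3-N6. Each product is a triazole: a five-membered ring of N5, N3, N6, C4 and C2, keeping the methyl on N5 and the hydrogen on C2.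

The energies at both levels rest on the geometries optimised at B3LYP-D3(BJ)/def2-SVP; all barriers here are electronic energies in the gas phase; two barriers that lie 1.0 kcal/mol or less apart count as too close to call; the two barriers have one kind of zero: the separated molecules.

At M06-2X/def2-TZVP one finds a barrier of 21.9 kcal/mol for the 4-pyridyl member and of 20.8 kcal/mol for the oxazol-2-yl member: the two lie 1.1 kcal/mol apart, and the oxazol-2-yl member has the lower barrier.

The 4-pyridyl member comes to a barrier of 19.5 kcal/mol at ωB97M-V/def2-TZVP, the oxazol-2-yl member to one of 18.5 kcal/mol; the gap, 1.0 kcal/mol, is too close to call.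

With the change of level the 4-pyridyl member's barrier moves by -2.4 kcal/mol and the oxazol-2-yl member's by -2.3 kcal/mol: the gap (the oxazol-2-yl member's barrier less the 4-pyridyl member's) goes from -1.1 kcal/mol to -1.0 kcal/mol and so moves by 0.1 kcal/mol.

Taking the counted pairs of the class together, 420 pairs of 327 reactions, the median size of a barrier's move is 2.6 kcal/mol, that of a gap's move 0.1 kcal/mol; 0.3 kcal/mol or less holds for eight of ten gaps; among the 229 pairs with a called gap at M06-2X/def2-TZVP the order is the same at ωB97M-V/def2-TZVP for 217, the other way round for none and too close to call for 12; this pair is one of those counted.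

If a further pair of this class is in question, carry the gap over from M06-2X/def2-TZVP to ωB97M-V/def2-TZVP unchanged and allow 0.3 kcal/mol, which covers eight cases of ten; against a gap's 0.1 kcal/mol, a barrier's own median move is 2.6 kcal/mol: twice as much or more; what is counted is how the change of level carries through a pair, not the error of either level.

This pair's gap moves by 0.1 kcal/mol, within the 0.3 kcal/mol that eight of ten keep; the order of the two is called at M06-2X/def2-TZVP and too close to call at ωB97M-V/def2-TZVP.

How often such an estimate holds was counted on some computed cases of the class; for further cases it may hold less often.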